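The forecaster saw only the two drawn structures, the list of bonds that change, and the method that was to be applied; it saw no energy, no distance and no bond order. The reactant is `C[O:9][C:3](=[O:8])[CH:4]=O`, in which the ester carbon C3 carries the methoxy oxygen O9, the carbonyl oxygen O8 and the formyl carbon C4. The product is `C[O+:9]=[C-:3][O:8][CH:4]=O`, in which C4 is attached to O8 and C3 is left with two neighbours, both oxygen atoms, and a formal negative charge next to a formally positive O9. Reading the drawings, C3-C4 breaks and O8-C4 forms, so the formyl group migrates from carbon to the adjacent oxygen. The atoms C3, O8 and C4 make up a three-membered ring at the saddle point, and O9 stays outside that ring.

The forecaster reasoned that a closed-shell ester is exchanged here for a divalent carbon species. It reasoned that the two flanking oxygen atoms could support C3 but could not make good the bonds given up. The step was therefore expected to cost a great deal of energy. The forecaster argued that the return from the carbene would have a barrier of its own, and that the forward barrier should be this cost placed on top of the energy of reaction. The forecaster pictured a bridged arrangement with C4 over the bond between C3 and O8. Since the step was thought to be so costly, the saddle point was expected to look like the carbene and to be late. The forecaster concluded that C3-C4 should be strongly stretched and that O8-C4 should be only a little beyond an ordinary ester single bond.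

The geometry comes before the energies. At the start of the migration the optimised structure has a C3-C4 distance of 1.54 Å at the reactant end of the path, and the saddle point shows a C3-C4 distance of 1.82 Å at the transition state. The forecast of 1.95 Å for C3-C4 is 0.13 Å longer than the calculated value and counts as a hit. For the new contact of the formyl carbon the calculation finds an O8-C4 distance of 1.62 Å, which ends as an O8-C4 distance of 1.39 Å at the product end of the path. On this second distance, the blind forecast of 1.72 Å for O8-C4 at the transition state is 0.10 Å longer than the calculated value and counts as a hit.

How far has each bond come at that point? For what follows, by bond order is meant the Wiberg bond order in the IAO basis, by charge the IAO charge, at B3LYP-D3(BJ)/def2-SVP. The saddle point has an O8-C4 bond order of 0.56 at the transition state and a C3-C4 bond order of 0.48. In terms of progress, O8-C4 has made 55% of its change in bond order, and C3-C4 has made 48% of its change in bond order. The two forming and breaking bonds have made 52% of their change in bond order on average. As to the position along the path, the blind forecast that the transition state would be late does not hold: this is a central transition state.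

The remaining question is the height of the saddle point. For the energies, the level is ωB97M-V/def2-TZVP//B3LYP-D3(BJ)/def2-SVP in the gas phase and the energies are given in electronic energy, unless something else is named; a barrier is counted from the minimum at the reactant end of the path. The two ends of the path are separated by a 35.7 kcal/mol reaction energy in electronic energy between the minima at the two ends of the path at ωB97M-V/def2-TZVP//B3LYP-D3(BJ)/def2-SVP in the gas phase. The migration of the formyl group has a 55.6 kcal/mol barrier in electronic energy above the minimum at the reactant end of the path at ωB97M-V/def2-TZVP//B3LYP-D3(BJ)/def2-SVP in the gas phase. The blind forecast of 72.0 kcal/mol for the barrier in electronic energy above the minimum at the reactant end of the path at ωB97M-V/def2-TZVP//B3LYP-D3(BJ)/def2-SVP in the gas phase lies 16.4 kcal/mol over the calculated value.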